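How high is the barrier of the step `O=[C:5]1[CH2:4][C:1](c2ccc(F)cc2)=[CH:9][CH2:6][O:2]1>>O=[C:5]=[O:2].Fc1ccc([C:1](=[CH2:4])[CH:9]=[CH2:6])cc1`, and how does the quoted number depend on where the count starts and on the method?

The reactant `O=[C:5]1[CH2:4][C:1](c2ccc(F)cc2)=[CH:9][CH2:6][O:2]1` is a six-membered ring ester. C5 is the carbonyl carbon of the ester group, and it is bonded to the ring oxygen O2 and to the methylene carbon C4. C4 is bonded to C1, which bears the para-fluorophenyl group and is double-bonded to C9. C9 is bonded to the methylene carbon C6, and C6 is bonded to O2, which completes the ring. Two bonds break, C4-C5 and C6-O2. C1-C9 drops to a single bond. C4-C1 rises to a double bond, C9-C6 rises to a double bond, and O2-C5 rises to a double bond. C5 and its two oxygens leave as carbon dioxide, and C4, C1, C9 and C6 remain as the diene.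

As drawn, from left to right, this step is a retro-hetero-Diels-Alder loss of carbon dioxide from a 3,6-dihydro-2-pyranone to a diene.

The forecaster pictured six electrons moving around the ring. It expected the fluorophenyl group on C1 to lower the barrier somewhat by delocalisation into the aryl ring. It reasoned that the stable leaving fragment and the weak bond to the lactone oxygen would keep the barrier down. The forecaster expected a downhill reaction energy because carbon dioxide would be very stable and a conjugated diene would appear. It reasoned that trading two sigma bonds for two pi bonds would limit the energy released.

One convention comes ahead of the numbers: energies are given in electronic energy at ωB97M-V/def2-TZVP//B3LYP-D3(BJ)/def2-SVP in the gas phase, unless something else is named, and a barrier is counted from the reactant at its lowest located minimum. The calculation arrives at a barrier of 43.9 kcal/mol in electronic energy above the reactant at its lowest located minimum at ωB97M-V/def2-TZVP//B3LYP-D3(BJ)/def2-SVP in the gas phase. On the height of this saddle point, the blind forecast of 38.0 kcal/mol for the barrier in electronic energy above the reactant at its lowest located minimum at ωB97M-V/def2-TZVP//B3LYP-D3(BJ)/def2-SVP in the gas phase was 5.9 kcal/mol too low.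

For the products `O=C=O` and `C=CC(=C)c1ccc(F)cc1`, the computed balance is a reaction energy in electronic energy between the separate, relaxed molecules of the two sides at ωB97M-V/def2-TZVP//B3LYP-D3(BJ)/def2-SVP in the gas phase that comes to 2.6 kcal/mol. The blind forecast of -12.0 kcal/mol for the reaction energy in electronic energy between the separate, relaxed molecules of the two sides at ωB97M-V/def2-TZVP//B3LYP-D3(BJ)/def2-SVP in the gas phase was 14.6 kcal/mol too low.

The count can also start from the minimum at the reactant end of the path, which yields a barrier of 43.9 kcal/mol in electronic energy above the minimum at the reactant end of the path at ωB97M-V/def2-TZVP//B3LYP-D3(BJ)/def2-SVP in the gas phase.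

Now the method changes. The barrier in electronic energy above the reactant at its lowest located minimum in the gas phase, always with the saddle point and the minima on both sides as optimised at B3LYP-D3(BJ)/def2-SVP, comes to 38.4 kcal/mol at B3LYP-D3(BJ)/def2-SVP, 41.8 kcal/mol at ωB97X-D/6-311+G(d,p), 46.5 kcal/mol at ωB97X-D/def2-SVP, 43.0 kcal/mol at ωB97X-D/def2-TZVP and 43.9 kcal/mol at ωB97M-V/def2-TZVP. Set against the value from the geometry's own method, going from B3LYP-D3(BJ)/def2-SVP to ωB97X-D/6-311+G(d,p)//B3LYP-D3(BJ)/def2-SVP, in electronic energy in the gas phase, raises the barrier, counted from the reactant at its lowest located minimum, by 3.4 kcal/mol. In the same comparison, going from B3LYP-D3(BJ)/def2-SVP to ωB97X-D/def2-SVP//B3LYP-D3(BJ)/def2-SVP, in electronic energy in the gas phase, raises the barrier, counted from the reactant at its lowest located minimum, by 8.1 kcal/mol. Finally, going from B3LYP-D3(BJ)/def2-SVP to ωB97X-D/def2-TZVP//B3LYP-D3(BJ)/def2-SVP, in electronic energy in the gas phase, raises the barrier, counted from the reactant at its lowest located minimum, by 4.7 kcal/mol.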